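`C/[N:9]=[CH:3]/[CH:2]=[C:4](/c1ccco1)[CH3:1]`

Read the drawing from the nitrogen end. N9 carries a methyl group and is double-bonded to C3, a carbon bearing one hydrogen. C3 is joined by a single bond to C2, also a carbon bearing one hydrogen, and C2 is double-bonded to C4. C4 carries two groups: a furan ring, attached through the ring carbon next to the oxygen, and the methyl carbon C1, which holds H1 among its three hydrogens: `C/[N:9]=[CH:3]/[CH:2]=[C:4](/c1ccco1)[CH3:1]>>C[NH:9]/[CH:3]=[CH:2]\[C:4](c1ccco1)=[CH2:1]`. As drawn, from left to right, this step is a [1,5] sigmatropic shift of hydrogen from a methyl group, cis to the imine carbon and facing the lone pair of nitrogen, to the nitrogen of a 1-azadiene, giving a dienamine.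

C1 and N9 stand at the two ends of a five-atom chain, C1, C4, C2, C3, N9. H1 is bonded to one end of it in the reactant and to the other end in the product. The H1-C1 bond breaks and the H1-N9 bond forms. Along the chain, C1-C4 rises to a double bond, C4-C2 drops to a single bond, C2-C3 rises to a double bond, and C3-N9 drops to a single bond. In the product, C1 is a methylene end on C4, and N9 bears the former H1 beside its methyl group and its bond to C3.

Both barriers count from the reactant at its lowest located minimum, at B3LYP-D3(BJ)/def2-SVP, with geometries and harmonic frequencies of that level, as an ideal gas at 298.15 K and 1 atm; in this class one molecule passes through the saddle point. Zero-point energy, thermal enthalpy and entropy all change on the way up; the first two changes, and minus the temperature times the third, make the electronic barrier a free energy of activation. -2.0 kcal/mol: that is the correction of this step, whose barrier is 26.2 kcal/mol in electronic energy and 24.2 kcal/mol in free energy. A median correction of -1.8 kcal/mol comes from 193 counted steps of the class; the range -2.2 kcal/mol to -1.2 kcal/mol covers four of five; the step told here lies inside that range. The rule to carry over: electronic barrier less 1.8 kcal/mol gives the barrier in free energy, within 0.6 kcal/mol for at least four in five counted steps. On this step the rule predicts 24.4 kcal/mol, the calculation finds 24.2 kcal/mol, 0.2 kcal/mol away, inside the margin.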